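`CC(C)[C:9]1=[C:7](C(F)(F)F)[CH2:3][N:4]=[N:1][CH2:6]1>>CC(C)[C:9]([C:7](C(F)(F)F)=[CH2:3])=[CH2:6].[N:4]#[N:1]`

`Fc1cc(F)cc([C:9]2=[C:7](C(F)(F)F)[CH2:3][N:4]=[N:1][CH2:6]2)c1>>Fc1cc(F)cc([C:9]([C:7](C(F)(F)F)=[CH2:3])=[CH2:6])c1.[N:4]#[N:1]`

One class holds both reactions shown: taken from left to right as drawn, either one is a retro-Diels-Alder loss of dinitrogen from a 3,6-dihydropyridazine to a diene.

The single change between the two structures lies on C9: the isopropyl member carries an isopropyl group there, bound through its central carbon, and the 3,5-difluorophenyl member carries a 3,5-difluorophenyl group, bound through the ring carbon meta to both fluorines. The left-hand side of each reaction is one molecule with a six-membered ring that holds two adjacent nitrogen atoms. That ring runs from C9 through C7, C3, N4, N1 and C6 back to C9, with a trifluoromethyl group on C7 and double bonds at C7-C9 and N1-N4. The right-hand side of each reaction is two molecules: an open-chain diene with methylene ends C3 and C6, and dinitrogen made up of N1 and N4. Two bonds break, C3-N4 and C6-N1. C3-C7 rises to a double bond, and C9-C6 rises to a double bond. N1-N4 rises to a triple bond, and C7-C9 drops to a single bond. On the left-hand side, the changed group sits on an atom whose bonds change: C9 is a ring carbon of the double bond to C7, and it is the direct neighbour of C6, the carbon that carries the breaking bond to N1. On the right-hand side, the group sits on C9 as an inner carbon of the diene, between C7 and the methylene end C6.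

Either member's reaction energy is a difference between the separate, relaxed molecules of the two sides: right-hand side less left-hand side; lower means more negative or less positive, and a lower member is named only where the two differ by more than 1.0 kcal/mol; the same structures, those optimised in the gas phase, are used in both media; the reaction energies compared are electronic ones, from the single level B3LYP-D3(BJ)/def2-SVP.

In the gas phase the reaction energy of the isopropyl member is -27.9 kcal/mol and that of the 3,5-difluorophenyl member -29.7 kcal/mol, so that the 3,5-difluorophenyl member lies 1.8 kcal/mol lower.

For the reaction energy in a conductor-like polarizable continuum model of acetonitrile the calculation returns -23.9 kcal/mol for the isopropyl member and -25.7 kcal/mol for the 3,5-difluorophenyl member; the two differ by 1.8 kcal/mol, with the 3,5-difluorophenyl member the lower.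

The difference, the 3,5-difluorophenyl member's reaction energy less the isopropyl member's, is itself a reaction energy: that of a formal exchange, the 3,5-difluorophenyl member's reaction run forwards and the isopropyl member's run backwards.

The shifts from the gas phase to the conductor-like model of acetonitrile are +4.0 kcal/mol (the isopropyl member) and +4.0 kcal/mol (the 3,5-difluorophenyl member): the difference stays at -1.8 kcal/mol, the same to the tenth.

In this class, where 315 pairs of 253 reactions are counted, this change of medium shifts a reaction energy by 3.2 kcal/mol and the difference within a pair by 0.4 kcal/mol, median sizes; in eight pairs out of ten the difference changes by at most 0.8 kcal/mol; for the 240 pairs that can be ranked in the gas phase, the ranking in the conductor-like model of acetonitrile is the same in 221, reversed in 1 and too close to call in 18; that count includes this pair.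

Given a further pair from this class, take the difference in the conductor-like model of acetonitrile to be its value in the gas phase: within 0.8 kcal/mol of that value eight times out of ten; the ranking is kept in 221 of 240 ranked pairs; for a single reaction energy the median shift is 3.2 kcal/mol, two times the difference's 0.4 kcal/mol or more; the accuracy of the continuum model is not what these counts test.

The rule holds exactly here: the difference is the same to the tenth at both settings; the 3,5-difluorophenyl member stays the lower member, in the gas phase and in the conductor-like model of acetonitrile.

How often such an estimate holds was counted on some computed cases of the class; for further cases it may hold less often.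

With the geometries unchanged, a better level, ωB97M-V/def2-TZVP, gives gas-phase reaction energies of -34.4 kcal/mol for the isopropyl member and -36.3 kcal/mol for the 3,5-difluorophenyl member.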